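`c1ccc([C:5]#[N+:9][S-:2])cc1.CCOC(=O)C[C:8]#[CH:6]>>CCOC(=O)C[c:8]1[c:5](-c2ccccc2)[n:9][s:2][cH:6]1`

`c1ccc([C:5]#[N+:9][S-:2])cc1.FC(F)(F)C[C:8]#[CH:6]>>FC(F)(F)C[c:8]1[c:5](-c2ccccc2)[n:9][s:2][cH:6]1`

Each of the two reactions drawn here, read from left to right, is a 1,3-dipolar cycloaddition of a nitrile sulfide to an alkyne.

Same in both: the dipole, phenyl nitrile sulfide, a chain of S2, N9 and C5 with a phenyl ring on C5, a formal plus on N9 and a formal minus on S2. Same too: the partner is a terminal alkyne, with C6 as the end carbon carrying its hydrogen and C8 as the inner carbon carrying a methylene group. The bond changes are also shared by the ethoxycarbonyl member and the trifluoromethyl member: C5-C8 forms and S2-C6 forms, which puts the nitrile carbon on the inner alkyne carbon and sulfur on the terminal one. Nothing breaks as drawn; C5-N9 and C8-C6 start as triple bonds and remain in the product as ring bonds.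

The one change is the group on that methylene: ethoxycarbonyl in the ethoxycarbonyl member, trifluoromethyl in the trifluoromethyl member. It sits on no reacting atom and next to none: the methylene carbon stands between it and C8, the atom that takes the new bond to C5.

Each product has a five-membered ring, an isothiazole. Going round it: S2, N9, C5, C8, C6. C5 keeps the phenyl ring, C6 keeps its hydrogen, and C8 keeps the methylene with its group: an ethyl acetate side chain in the ethoxycarbonyl member, a trifluoroethyl side chain in the trifluoromethyl member.

Each structure is the one optimised in the gas phase, with the solvent model added by a single-point calculation; no lower barrier is named where the two lie within 1.0 kcal/mol; both members' barriers are counted from the separated molecules; every barrier below is an electronic energy at B3LYP-D3(BJ)/def2-SVP.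

In the gas phase the barrier is 6.0 kcal/mol for the ethoxycarbonyl member and 7.5 kcal/mol for the trifluoromethyl member; the ethoxycarbonyl member's is the lower by 1.5 kcal/mol.

In a conductor-like polarizable continuum model of acetonitrile one finds a barrier of 8.8 kcal/mol for the ethoxycarbonyl member and of 9.9 kcal/mol for the trifluoromethyl member: the ethoxycarbonyl member has the lower barrier, by 1.1 kcal/mol.

Set against the gas phase, the conductor-like model of acetonitrile moves the ethoxycarbonyl member's barrier by +2.8 kcal/mol and the trifluoromethyl member's by +2.4 kcal/mol; the trifluoromethyl member's barrier less the ethoxycarbonyl member's makes a gap of +1.5 kcal/mol before the change and of +1.1 kcal/mol after, a move of 0.4 kcal/mol.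

Across 383 counted pairs of 291 reactions in this class, a barrier's move has a median size of 2.4 kcal/mol, a gap's move one of 0.2 kcal/mol, and eight of ten gaps move by no more than 0.6 kcal/mol; of the 134 pairs with a called gap in the gas phase the order is the same in the conductor-like model of acetonitrile for 101, the other way round for none and too close to call for 33; this pair is among those counted.

When a further pair of the class is taken up, what the gap is in the gas phase serves as the estimate in the conductor-like model of acetonitrile, and eight of ten stay within 0.6 kcal/mol of that; a single barrier is another matter: its median move, 2.4 kcal/mol, is at least twice the gap's, 0.2 kcal/mol; these numbers leave aside how near the continuum model comes to the truth.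

For this pair the gap's move is 0.4 kcal/mol: within the 0.6 kcal/mol that covers eight cases of ten; the pair's order holds: the ethoxycarbonyl member has the lower barrier in the gas phase and in the conductor-like model of acetonitrile.

How often such an estimate holds was counted on some computed cases of the class; for further cases it may hold less often.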